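The forecaster's first thought on seeing `CC[C:6](=[C:5]=[O:1])[C:3](C)=[O:8].C[C:2]#[CH:10]>>CC[c:6]1[c:5](=[O:1])[cH:10][c:2](C)[o:8][c:3]1C` was that the chain from O8 through C3 and C6 to C5 would act as a four-atom unit and that the alkyne would bring the two carbons needed to close the ring.

As drawn, from left to right, this step is a [4+2] cycloaddition of an alpha-oxoketene with an alkyne to a 4H-pyran-4-one.

Partner A is `CC[C:6](=[C:5]=[O:1])[C:3](C)=[O:8]`, which bears O1, C3, C5, C6 and O8, and partner B is `[CH:10]#[C:2]C`, which bears C2 and C10.

Reading the drawing before anything else: C6 is bonded to C5, to C3 and to the ethyl group. C5 bears O1 through a double bond, and C3 bears O8 through a double bond as well as a methyl group. In partner B, C2 and C10 are joined by a triple bond, with the methyl group on C2 and the hydrogen on C10. The two new bonds are O8-C2 and C5-C10, so the oxygen ends up on the methyl-bearing alkyne carbon and the ketene carbon on the hydrogen-bearing one. The product as drawn has a six-membered ring. Its ring atoms are O8, C3, C6, C5, C10 and C2, and O1 stays outside the ring on C5.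

Now the forecast, kept for comparison. The forecaster reasoned that the central ketene carbon C5 was the most electrophilic site in partner A. It thought that the acetyl group conjugated through C6 activated that carbon further. The forecaster judged C10 to be the more nucleophilic end of partner B. It reasoned that C2 could carry positive character better and would be the natural partner for the oxygen. The forecaster expected C5-C10 to be short at the saddle point and O8-C2 to stay clearly longer. The forecaster argued that alkynes were poorer partners than alkenes because of their stiffer pi system. It also thought that partner A was an excellent four-atom unit. From these two points the forecaster inferred a figure for the barrier above the complex of the two partners. The forecaster expected a strongly downhill step toward the new ring. The saddle point should come early for that reason.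

On to the calculation, starting with the geometry of the saddle point. For the carbon-carbon contact, the optimised structure has a C5-C10 distance of 1.99 Å at the transition state. The forecast of 2.05 Å for C5-C10 was 0.06 Å too long, which counts as a hit. The oxygen side comes next, with an O8-C2 distance of 2.34 Å. The forecast of 2.65 Å for O8-C2 was 0.31 Å too long. For scale, the path ends with a C5-C10 distance of 1.46 Å at the product end of the path and an O8-C2 distance of 1.35 Å.

The bond orders are of Wiberg's kind, in the IAO basis and the charges are IAO charges, at B3LYP-D3(BJ)/def2-SVP. How far have the two new bonds come? The saddle point shows a bond order of 0.38 for C5-C10 at the transition state and a bond order of 0.11 for O8-C2. C5-C10 stands at 35% of its change in bond order, and O8-C2 stands at 11% of its change in bond order. On average the two forming bonds stand at 23% of their change in bond order. The blind forecast that the transition state would be early holds: the saddle point is early. Along the path C5-C10 changes before O8-C2, and the path has a single stage. Inside partner A, the computed structure carries a bond order of 1.20 for C3-C6 at the transition state, a bond order of 1.41 for C6-C5 and a bond order of 1.90 for C5-O1. The alkyne bond of partner B stands with a bond order of 2.45 for C2-C10.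

Then the energies. Barriers are counted from the complex of the two partners; unless something else is named they are given in electronic energy, in the gas phase, at ωB97M-V/def2-TZVP//B3LYP-D3(BJ)/def2-SVP. The step as a whole comes with a -57.0 kcal/mol reaction energy in electronic energy between the minima at the two ends of the path at ωB97M-V/def2-TZVP//B3LYP-D3(BJ)/def2-SVP in the gas phase.

For the orbitals of the isolated molecules, the calculation places the HOMO of partner A at -6.7 eV at B3LYP-D3(BJ)/def2-SVP. Beside it stands the LUMO of partner A at -1.4 eV at B3LYP-D3(BJ)/def2-SVP. Partner B has the HOMO of partner B at -7.3 eV at B3LYP-D3(BJ)/def2-SVP. Its empty orbital is the LUMO of partner B at 1.3 eV at B3LYP-D3(BJ)/def2-SVP. The gap from the HOMO of partner B to the LUMO of partner A at B3LYP-D3(BJ)/def2-SVP, 5.9 eV, is smaller than the gap from the HOMO of partner A to the LUMO of partner B at B3LYP-D3(BJ)/def2-SVP, 8.0 eV. On the way up, partner B has given up 0.21 e of charge at the transition state, and partner A has taken up 0.21 e of charge at the transition state.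

What does it cost to bring the two molecules into shape? Partner A pays 21.7 kcal/mol of electronic energy to distort partner A into its transition-state shape at B3LYP-D3(BJ)/def2-SVP in the gas phase. Partner B pays 8.1 kcal/mol of electronic energy to distort partner B into its transition-state shape at B3LYP-D3(BJ)/def2-SVP in the gas phase. Against these stands an electronic interaction energy of -13.9 kcal/mol between the two distorted partners at the transition state at B3LYP-D3(BJ)/def2-SVP in the gas phase.

Last comes the height of the saddle point itself, asked of several methods. On the geometries optimised at B3LYP-D3(BJ)/def2-SVP, the saddle point's and those of the minima on both sides, the barrier in electronic energy above the complex of the two partners in the gas phase comes to 19.6 kcal/mol at B3LYP-D3(BJ)/def2-SVP, 25.0 kcal/mol at M06-2X/6-311+G(d,p), 25.4 kcal/mol at M06-2X/def2-TZVP, 18.5 kcal/mol at PBE0-D3(BJ)/def2-SVP and 25.1 kcal/mol at ωB97M-V/def2-TZVP. The blind forecast of 23.0 kcal/mol for the barrier in electronic energy above the complex of the two partners at ωB97M-V/def2-TZVP//B3LYP-D3(BJ)/def2-SVP in the gas phase was 2.1 kcal/mol too low.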